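Start with the reaction on the board: `C/[N:3]=[C:7](\C(F)(F)F)[O:6][c:2]1ccc([N+](=O)[O-])cc1>>C[N:3]([C:7](C(F)(F)F)=[O:6])[c:2]1ccc([N+](=O)[O-])cc1`. What sits on the reacting atoms? On the left, N3 carries a methyl group and a double bond to C7. C7 carries the trifluoromethyl group, and it holds O6 by a single bond. O6 in turn is joined to C2, a carbon of a benzene ring, and that ring bears a nitro group para to C2. So the chain of atoms reads N3, C7, O6, C2, with the methyl group at one end and the aryl ring at the other.

Now look at the right-hand side. Where has the ring gone? The same ring, nitro group included, now stands on N3, and O6 carries no aryl group at all. N3 holds three carbons: the methyl carbon, C2 and C7. C7 still carries the trifluoromethyl group, and O6 is now a carbonyl oxygen, double-bonded to C7. You are looking at an amide.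

Which bonds must change to get there? Count them off. The aryl carbon C2 has to leave O6 and bond to N3, so C2-O6 breaks and C2-N3 forms. At C7, O6-C7 rises to a double bond and C7-N3 drops to a single bond. Does anything else change? The methyl group stays on N3, the trifluoromethyl group stays on C7, and the nitro group stays on its ring. The aryl group has passed from oxygen to nitrogen, and the atoms N3, C7 and O6 stay connected from one side to the other. All of this belongs to one step with one saddle point. How high is its barrier?

Each number in a solvent rests on single points at the gas-phase geometries, in electronic energy at B3LYP-D3(BJ)/def2-SVP, and is set against the gas phase; the barrier is counted from the minimum at the reactant end of the path; up to 0.5 kcal/mol counts as about the same. The calculation finds a barrier of 40.2 kcal/mol in the gas phase for this aryl migration. In the conductor-like model acetonitrile lowers the barrier by 3.3 kcal/mol and toluene lowers it by 1.7 kcal/mol. In SMD acetonitrile lowers the barrier by 3.5 kcal/mol and toluene lowers it by 1.9 kcal/mol. Which of the two continuum models is used, the conductor-like one or SMD, moves the barrier by no more than 0.5 kcal/mol for either solvent. The charges are IAO charges. The labelled atoms are C2, the ring carbon that carries the oxygen on the left and the nitrogen on the right, N3, the nitrogen with the methyl group, O6, the oxygen, and C7, the carbon with the trifluoromethyl group; at them C2-N3 forms, C2-O6 breaks, O6-C7 rises to a double bond and C7-N3 drops to a single bond. Signs aside, the labelled atoms bear about as much charge at the transition state as at the reactant end of the path. In every 100 steps computed alike whose labelled atoms bear about as much charge, signs aside, at the transition state, acetonitrile in the conductor-like model lowers the barrier in 46, raises it in 18 and leaves it about the same in 36: this step belongs to the 46 with the lower barrier; in SMD acetonitrile lowers this step's barrier.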